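The bonds to be made and broken are read from the labelled reaction `C[S@:6](=O)c1ccc(OC(F)(F)F)cc1.C[C:2](=[O:1])[O:7][OH:9]>>C[S@:6](=O)(c1ccc(OC(F)(F)F)cc1)=[O:9].C[C:2]([OH:1])=[O:7]`. As drawn, from left to right, this step is an oxidation of a sulfoxide to a sulfone by a peracid. The barrier is computed for the neutral sulfoxide and the neutral peracid in the gas phase, so it gives no rate, and this step alone does not show how a sulfoxide compares with its sulfide. Two bonds form, S6-O9 and H9-O1, and two break, O9-H9 and O9-O7. The sulfoxide carries three groups on its sulfur, S6: a methyl group, an oxygen joined by a double bond, and a benzene ring with a trifluoromethoxy group in the para position. S6 is the sole labelled atom of the sulfoxide, and every other labelled atom belongs to the peracid. That peracid is peracetic acid, whose carbonyl carbon, C2, bears a methyl group, the doubly bonded oxygen O1 and the singly bonded oxygen O7. O7 joins C2 to the outer oxygen of the peroxide link, O9, and O9 bears the hydrogen H9. O9 passes from the peracid to S6, and H9 passes from O9 to O1 of the same molecule. In the sulfone, O9 stands on S6 as a second doubly bonded oxygen. In the acetic acid, C2-O1 drops to a single bond, with O1 now a hydroxyl oxygen bearing the former H9, and O7-C2 rises to a double bond. Gas phase, electronic energies, barriers from the separated molecules; the geometries come from B3LYP-D3(BJ)/def2-SVP. From M06-2X/def2-TZVP to ωB97M-V/def2-TZVP this step's barrier goes from 21.1 kcal/mol to 17.9 kcal/mol: by -3.2 kcal/mol. Over 44 steps of the class, computed alike, that change has a median of -3.4 kcal/mol; its middle eight tenths run from -3.8 kcal/mol to -3.1 kcal/mol: this step lies inside that span. What carries over to a next step computed alike is the barrier at M06-2X/def2-TZVP plus the class's median, with an allowance of 0.4 kcal/mol, as an estimate of the barrier at ωB97M-V/def2-TZVP: it held in eight of ten or more of these steps. Taken as it is, this step's barrier at M06-2X/def2-TZVP misses the one at ωB97M-V/def2-TZVP by 3.2 kcal/mol; the class's median added gives a sum of 17.7 kcal/mol, 0.2 kcal/mol away: within the allowance. The 44 steps counted include this step.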